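Hydrogen member: `[CH2:9]=[O+:8][O-:3].[OH2:4]>>[CH2:9]([O:8][OH:3])[OH:4]`. Ethyl member: `[CH2:9]=[O+:8][O-:3].CC[OH:4]>>CC[O:4][CH2:9][O:8][OH:3]`. The two reactions shown share their class: either one, taken from left to right as drawn, is an addition of the O-H bond of a single water or alcohol molecule across a carbonyl oxide, computed in the gas phase.

One group changes between the two: a hydrogen in the hydrogen member, an ethyl group in the ethyl member. On the left-hand side of each stands the carbonyl oxide, with C9 doubly bonded to O8, the positive formal charge on O8 and the negative one on O3. Its partner is water in the hydrogen member and ethanol in the ethyl member, each with O4 bonded to H4. The right-hand side is one uncharged molecule with the atoms in the sequence O4, C9, O8, O3, H4. New on that side are the bonds C9-O4 and O3-H4; O4-H4 is gone, and C9-O8 drops to a single bond. The varied group sits on O4, an atom whose bonds change: beside H4 on the left, beside C9 on the right.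

A reaction energy is, for both members, the difference between the separate, relaxed molecules of the two sides, left-hand side subtracted from right-hand side; two reaction energies within 1.0 kcal/mol of each other are too close to call; otherwise the more negative one is named as the lower; the four numbers rest on the structures optimised at B3LYP-D3(BJ)/def2-SVP; neither the kind of energy nor the medium changes: each number is an electronic reaction energy in the gas phase. Taken at B3LYP-D3(BJ)/def2-SVP, the reaction energy is -53.7 kcal/mol in the hydrogen member's case and -55.0 kcal/mol in the ethyl member's: the ethyl member is lower in reaction energy by 1.3 kcal/mol. At ωB97M-V/def2-TZVP the reaction energy of the hydrogen member is -53.0 kcal/mol and that of the ethyl member -56.0 kcal/mol, so that the ethyl member lies 3.0 kcal/mol lower. The difference, the ethyl member's reaction energy less the hydrogen member's, is what a formal exchange would cost or give: the ethyl member's reaction forwards together with the hydrogen member's backwards. Between B3LYP-D3(BJ)/def2-SVP and ωB97M-V/def2-TZVP the shifts in reaction energy are +0.7 kcal/mol for the hydrogen member, -1.0 kcal/mol for the ethyl member; with its sign, the difference is -1.3 kcal/mol before and -3.0 kcal/mol after the change, 1.7 kcal/mol apart. Within the class (132 counted pairs from 95 reactions), one reaction energy shifts by 1.4 kcal/mol and a pair's difference by 1.2 kcal/mol (median sizes); in eight pairs out of ten the difference changes by 1.9 kcal/mol at most; for the 87 pairs that can be ranked at B3LYP-D3(BJ)/def2-SVP, the ranking at ωB97M-V/def2-TZVP is the same in 73, reversed in 1 and too close to call in 13; this pair is part of that count. For a pair of the class that was not counted, estimate the difference at ωB97M-V/def2-TZVP by the one at B3LYP-D3(BJ)/def2-SVP; eight times out of ten the two lie within 1.9 kcal/mol; of the 87 ranked pairs the ranking survives in 73; for a single reaction energy the median shift is 1.4 kcal/mol, above the difference's 1.2 kcal/mol yet under two times that; agreement between the two settings is counted; the accuracy of either level is a separate matter. This pair's own difference changes by 1.7 kcal/mol between the two settings, within the rule's 1.9 kcal/mol; and the ethyl member keeps the lower reaction energy from B3LYP-D3(BJ)/def2-SVP to ωB97M-V/def2-TZVP.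

How often such an estimate holds was counted on some computed cases of the class; for further cases it may hold less often.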